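Start with me at the reactant end of the path, where the two molecules stand as drawn and every bond is still the bond you see on the page. You have the diazo compound `C[C:8](C)=[N+:7]=[N-:4]` and the alkene `C[C:1](C)=[CH:9]C1CC1`, and the step as a whole reads `C[C:8](C)=[N+:7]=[N-:4].C[C:1](C)=[CH:9]C1CC1>>C[C:8]1(C)[N:7]=[N:4][C:1](C)(C)[C@H:9]1C1CC1`. The step drawn here, read from left to right, is a 1,3-dipolar cycloaddition of a diazo compound to an alkene.

Read the atoms off with me. In the diazo compound, C8 carries two methyl groups and is bonded to N7, and N7 is bonded to the terminal N4; N7 bears a positive formal charge and N4 a negative one. In the alkene, C1 carries two methyl groups and is double-bonded to C9, and C9 bears the cyclopropyl ring. Compare the two sides of the arrow and you find two bonds that form: C8-C9 and N4-C1. C9-C1 drops to a single bond, and so does C8-N7. The drawn product holds a ring of five atoms, made of C8, N7, N4, C1 and C9, with the cyclopropyl ring still on C9 and the four methyl groups still in place.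

Two conventions come in now. Here the level is B3LYP-D3(BJ)/def2-SVP in the gas phase, energies are told in electronic energy and a barrier is measured from the complex of the two partners, save where something else is named. By bond order is meant the Wiberg bond order in the IAO basis.

Now walk the path with me. Where does the transition state lie? The transition state lies at 37% of the stretch of the path in which the bonds change. Look at C8-C9 and N4-C1 at that place. Once 37% of the stretch of the path in which the bonds change lies behind, the electronic energy at B3LYP-D3(BJ)/def2-SVP in the gas phase has come to 18.9 kcal/mol above the complex of the two partners; C8-C9 measures 2.32 Å (bond order 0.31), N4-C1 measures 2.25 Å (0.28).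

How high is the climb? The calculation gives a barrier of 18.9 kcal/mol at B3LYP-D3(BJ)/def2-SVP in the gas phase, in electronic energy, above the complex of the two partners. Beside it stands a barrier of 20.5 kcal/mol at ωB97M-V/def2-TZVP//B3LYP-D3(BJ)/def2-SVP in the gas phase, in electronic energy, above the complex of the two partners.

How far have the bond changes come at this point? Judged by how far the bond changes have come at the transition state, 31% on average (under 40% early, over 60% late), the transition state is early; the per cent of the stretch says where it lies on the way, which is another measure. Which of C8-C9 and N4-C1 has come further there? At the transition state, C8-C9 and N4-C1 are about equally far along. And over the whole path, do C8-C9 and N4-C1 change together or one after the other? Along the path C8-C9 and N4-C1 change together. C8-C9 has made half of its change by 48% of the stretch of the path in which the bonds change, and N4-C1 has made half of its change by 52% of that stretch. The path has a single stage.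

Now turn to C8-C9 and N4-C1 once again. Once 95% of the stretch of the path in which the bonds change lies behind, the electronic energy at B3LYP-D3(BJ)/def2-SVP in the gas phase has come to 16.4 kcal/mol below the complex of the two partners; C8-C9 measures 1.69 Å (bond order 0.91), N4-C1 measures 1.66 Å (0.86). From the point at 95% of that stretch the energy has 11.4 kcal/mol yet to fall to the minimum at the product end of the path. The step as a whole comes with a reaction energy of -27.8 kcal/mol at B3LYP-D3(BJ)/def2-SVP in the gas phase, in electronic energy, between the minima at the two ends of the path. With the geometries unchanged, a better level, ωB97M-V/def2-TZVP, gives this step a reaction energy of -37.8 kcal/mol.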